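`CC(=O)[N-:3][N+:1](C)=[CH2:5].CCO[C:9]#[CH:6]`

Look at the bonds that this step has to deal with. C5-C9 forms and N3-C6 forms, and in the same step C5-N1 drops to a single bond while C9-C6 drops to a double bond. You can read all of this off the drawn structures, `CC(=O)[N-:3][N+:1](C)=[CH2:5]` and `CCO[C:9]#[CH:6]`. In the one partner, C5 is a methylene end doubly bonded to the positively charged N1, and N1 is bonded to N3, which carries the negative charge and the acetyl group. In the other partner, C9 bears the ethoxy group and is triply bonded to C6, which bears a hydrogen. What comes out? Join C5 to C9 and N3 to C6, and you have closed the five-membered ring of `CCO[C:9]1=[CH:6][N:3](C(C)=O)[N:1](C)[CH2:5]1`, with both formal charges gone.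

Now to the energies, and you need a convention to read them by: unless something else is named, an energy here is an electronic energy at B3LYP-D3(BJ)/def2-SVP in the gas phase, and a barrier is counted from the separated molecules. The saddle point and the minima on both sides were optimised at B3LYP-D3(BJ)/def2-SVP, and each of the other levels is a single point on those structures. How high is the barrier at the geometry's own level? The calculation finds an 8.4 kcal/mol barrier in electronic energy above the separated molecules at B3LYP-D3(BJ)/def2-SVP in the gas phase. And what does the ring closure give back? Here the computed answer is a reaction energy in electronic energy between the separate, relaxed molecules of the two sides at B3LYP-D3(BJ)/def2-SVP in the gas phase that comes to -71.2 kcal/mol.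

What is open, then, is how the number in front of you differs from level to level. Start with the same functional name and take the basis sets in turn. With the triple-zeta basis set you get an 11.8 kcal/mol barrier in electronic energy above the separated molecules at B3LYP-D3(BJ)/def2-TZVP//B3LYP-D3(BJ)/def2-SVP in the gas phase, and in electronic energy in the gas phase, the change from B3LYP-D3(BJ)/def2-SVP to B3LYP-D3(BJ)/def2-TZVP//B3LYP-D3(BJ)/def2-SVP raises the barrier, counted from the separated molecules, by 3.4 kcal/mol. The next level yields a 14.6 kcal/mol barrier in electronic energy above the separated molecules at B3LYP/6-31G(d)//B3LYP-D3(BJ)/def2-SVP in the gas phase. Against the geometry's own level, in electronic energy in the gas phase, the change from B3LYP-D3(BJ)/def2-SVP to B3LYP/6-31G(d)//B3LYP-D3(BJ)/def2-SVP raises the barrier, counted from the separated molecules, by 6.2 kcal/mol.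

Stay with that basis set and change the functional name. What do you find? This single point has a 10.9 kcal/mol barrier in electronic energy above the separated molecules at M06-2X/6-31G(d)//B3LYP-D3(BJ)/def2-SVP in the gas phase, and in electronic energy in the gas phase, the change from B3LYP-D3(BJ)/def2-SVP to M06-2X/6-31G(d)//B3LYP-D3(BJ)/def2-SVP raises the barrier, counted from the separated molecules, by 2.5 kcal/mol.

Two levels remain, both with the basis set of the geometry. For one of them, in electronic energy in the gas phase, the change from B3LYP-D3(BJ)/def2-SVP to PBE0-D3(BJ)/def2-SVP//B3LYP-D3(BJ)/def2-SVP moves the barrier, counted from the separated molecules, by 0.7 kcal/mol, which counts as about the same. For the other, in electronic energy in the gas phase, the change from B3LYP-D3(BJ)/def2-SVP to ωB97X-D/def2-SVP//B3LYP-D3(BJ)/def2-SVP raises the barrier, counted from the separated molecules, by 3.1 kcal/mol.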